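Question: which atoms join in this step, what do the two sides consist of, and what margin does a further step of its class call for?

The reaction as drawn is `COC(=O)[C:3]#[N+:1][S-:2].c1coc([C:6]#[N:9])n1>>COC(=O)[c:3]1[n:1][s:2][c:6](-c2ncco2)[n:9]1`, with a methyl ester group on C3 and an oxazole ring on C6. As drawn, from left to right, this step is a 1,3-dipolar cycloaddition of a nitrile sulfide to a cyano group.

The nitrile sulfide `COC(=O)[C:3]#[N+:1][S-:2]` is a chain of three reacting atoms: C3 is triple-bonded to N1, N1 carries a formal positive charge and is bonded to S2, and S2 carries a formal negative charge and has no further partner. The other reactant, `c1coc([C:6]#[N:9])n1`, is an oxazole with a cyano group on the ring carbon between oxygen and nitrogen; C6 is the carbon of that cyano group, triple-bonded to N9, and N9 has no further partner. The product `COC(=O)[c:3]1[n:1][s:2][c:6](-c2ncco2)[n:9]1` is a thiadiazole, a five-membered ring of one sulfur, two nitrogens and two carbons, and it carries no formal charge. Round the ring the atoms stand in the order C3, N1, S2, C6, N9. Two bonds form: C3-N9 and S2-C6. No bond breaks as drawn. C3-N1 and N9-C6, triple on the left side, are ring bonds on the right side.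

Reaction energies are differences between the separate, relaxed molecules of the two sides; the two levels differ in how the energy is computed, not in the structures: the geometries are those of B3LYP-D3(BJ)/def2-SVP; electronic energies in the gas phase are used throughout. At M06-2X/def2-TZVP this step's reaction energy is -61.3 kcal/mol; at ωB97M-V/def2-TZVP it is -65.9 kcal/mol; the shift is -4.6 kcal/mol. Among the 68 steps counted for this class, the shift has a median of -5.0 kcal/mol, eight of ten from -5.7 kcal/mol to -4.2 kcal/mol; not among those counted, this step lies inside that span. With a further step of this class in hand, take 5.0 kcal/mol off its reaction energy at M06-2X/def2-TZVP to estimate the one at ωB97M-V/def2-TZVP, allowing 0.8 kcal/mol, that span's farthest reach from its median; the margin tells how well the one level can stand in for the other in this class, not how accurate either is. Worked on this step, -61.3 kcal/mol less 5.0 kcal/mol makes -66.3 kcal/mol, against -65.9 kcal/mol at ωB97M-V/def2-TZVP, 0.4 kcal/mol away, inside the margin; without the median shift the two values lie 4.6 kcal/mol apart.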